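`CCOC(=O)[C@H]1[C@H](C)[C@@H:5]2[CH:7]=[N:9][C@@:4]1(C)[N:3]=[N:1]2`

How high is the barrier for this step, and how much does that number depend on the level of theory?

Look at C4-N3 and N1-C5 in `CCOC(=O)[C@H]1[C@H](C)[C@@H:5]2[CH:7]=[N:9][C@@:4]1(C)[N:3]=[N:1]2>>CCOC(=O)[C@H]1[C@H](C)[CH:5]=[CH:7][N:9]=[C:4]1C.[N:1]#[N:3]`: these are the two bonds that have to break. N1 and N3 are double-bonded to each other and form a bridge between C4 and C5. With both links cut, they leave as `[N:1]#[N:3]`, and N3-N1 rises to a triple bond. The six-membered ring of C4, N9, C7, C5 and two further carbons stays whole. Inside it, C7-N9 drops to a single bond, C4-N9 rises to a double bond and C5-C7 rises to a double bond, which leaves `CCOC(=O)[C@@H]1C(C)=NC=C[C@H]1C`.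

As drawn, from left to right, this step is a retro-Diels-Alder loss of dinitrogen from the bridged adduct of an azine and an alkene or allene.

The drawing gives us the bonds, but it gives us no height. The saddle point and the minima on both sides were optimised at B3LYP-D3(BJ)/def2-SVP, and every other level here is a single point on those geometries. So how high is the saddle point at the level of the geometries? What does each of the other levels give on the same structures, and what becomes of the reaction energy?

Unless the sentence names something else, read every energy as electronic energy at B3LYP-D3(BJ)/def2-SVP in the gas phase and every barrier as measured from the reactant at its lowest located minimum.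

At the level of the geometries, the calculation finds a barrier of 6.9 kcal/mol above the reactant at its lowest located minimum, in electronic energy at B3LYP-D3(BJ)/def2-SVP in the gas phase. For the reaction as a whole it gives a reaction energy of -32.2 kcal/mol between the separate, relaxed molecules of the two sides, in electronic energy at B3LYP-D3(BJ)/def2-SVP in the gas phase.

Begin the other levels with the two that share a basis set, B3LYP/6-31G(d) and B3LYP-D3(BJ)/6-31G(d). The first of the pair yields a barrier of 6.5 kcal/mol above the reactant at its lowest located minimum, in electronic energy at B3LYP/6-31G(d)//B3LYP-D3(BJ)/def2-SVP in the gas phase. Beside that barrier stands a reaction energy of -36.0 kcal/mol between the separate, relaxed molecules of the two sides, in electronic energy at B3LYP/6-31G(d)//B3LYP-D3(BJ)/def2-SVP in the gas phase. As for the shift, in electronic energy in the gas phase, the change from B3LYP-D3(BJ)/def2-SVP to B3LYP/6-31G(d)//B3LYP-D3(BJ)/def2-SVP moves the barrier, counted from the reactant at its lowest located minimum, by 0.4 kcal/mol: the two values count as about the same.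

The second of the pair yields a barrier of 6.8 kcal/mol above the reactant at its lowest located minimum, in electronic energy at B3LYP-D3(BJ)/6-31G(d)//B3LYP-D3(BJ)/def2-SVP in the gas phase. With it comes a reaction energy of -30.2 kcal/mol between the separate, relaxed molecules of the two sides, in electronic energy at B3LYP-D3(BJ)/6-31G(d)//B3LYP-D3(BJ)/def2-SVP in the gas phase. Its shift is a matter of one line: in electronic energy in the gas phase, the change from B3LYP-D3(BJ)/def2-SVP to B3LYP-D3(BJ)/6-31G(d)//B3LYP-D3(BJ)/def2-SVP moves the barrier, counted from the reactant at its lowest located minimum, by 0.1 kcal/mol: the two values count as about the same.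

Now take another functional, PBE0-D3(BJ)/def2-TZVP. Its single point returns a barrier of 9.5 kcal/mol above the reactant at its lowest located minimum, in electronic energy at PBE0-D3(BJ)/def2-TZVP//B3LYP-D3(BJ)/def2-SVP in the gas phase. For the two sides of the reaction we have a reaction energy of -28.3 kcal/mol between the separate, relaxed molecules of the two sides, in electronic energy at PBE0-D3(BJ)/def2-TZVP//B3LYP-D3(BJ)/def2-SVP in the gas phase. Set against the starting point, in electronic energy in the gas phase, the change from B3LYP-D3(BJ)/def2-SVP to PBE0-D3(BJ)/def2-TZVP//B3LYP-D3(BJ)/def2-SVP raises the barrier, counted from the reactant at its lowest located minimum, by 2.6 kcal/mol.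

Last come two levels that differ in basis set. The first of these two provides a barrier of 10.7 kcal/mol above the reactant at its lowest located minimum, in electronic energy at ωB97X-D/6-311+G(d,p)//B3LYP-D3(BJ)/def2-SVP in the gas phase. Next to it stands a reaction energy of -33.8 kcal/mol between the separate, relaxed molecules of the two sides, in electronic energy at ωB97X-D/6-311+G(d,p)//B3LYP-D3(BJ)/def2-SVP in the gas phase. Its shift reads like the others: in electronic energy in the gas phase, the change from B3LYP-D3(BJ)/def2-SVP to ωB97X-D/6-311+G(d,p)//B3LYP-D3(BJ)/def2-SVP raises the barrier, counted from the reactant at its lowest located minimum, by 3.8 kcal/mol.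

The second provides a barrier of 10.5 kcal/mol above the reactant at its lowest located minimum, in electronic energy at ωB97X-D/def2-TZVP//B3LYP-D3(BJ)/def2-SVP in the gas phase. Its partner for the whole reaction is a reaction energy of -35.7 kcal/mol between the separate, relaxed molecules of the two sides, in electronic energy at ωB97X-D/def2-TZVP//B3LYP-D3(BJ)/def2-SVP in the gas phase. And for this final single point, in electronic energy in the gas phase, the change from B3LYP-D3(BJ)/def2-SVP to ωB97X-D/def2-TZVP//B3LYP-D3(BJ)/def2-SVP raises the barrier, counted from the reactant at its lowest located minimum, by 3.6 kcal/mol.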